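Start with what sits on the reacting carbons. In the diene `[CH2:3]=[CH:7][C:5](=[CH2:2])Br`, C2 and C3 are the two methylene ends, C5 bears the bromine and C7 bears only a hydrogen. In the alkene partner `[CH2:4]=[C:9]1CCOC1=O`, C4 is an exocyclic methylene and C9 is a ring carbon of the five-membered lactone, joined directly to the carbonyl carbon. C3-C4 forms and C2-C9 forms, giving `O=C1OCC[C@@:9]12[CH2:4][CH2:3][CH:7]=[C:5](Br)[CH2:2]2`, in which C9 belongs to both rings. C7-C5 rises to a double bond, while C3-C7, C5-C2 and C4-C9 each drop to a single bond. At the endo transition state the reacting atoms form a ring of six.

The forecaster reasoned that the lactone carbonyl should make the alkene a willing partner for the diene. It thought the bromine would count for little. The forecaster argued that making a bond at C9, a carbon with no hydrogen left, should cost something beyond what a plain acrylate would need. For the reaction energy, the forecaster reasoned that trading two pi bonds for two sigma bonds should release a good deal of energy. It expected the lost conjugation between alkene and carbonyl, and the new spiro centre, to take some of that back.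

Before any number, the convention: energies are given in electronic energy at ωB97M-V/def2-TZVP//B3LYP-D3(BJ)/def2-SVP in the gas phase, unless something else is named, and a barrier is counted from the separated molecules. The saddle point stands at a barrier in electronic energy above the separated molecules at ωB97M-V/def2-TZVP//B3LYP-D3(BJ)/def2-SVP in the gas phase that comes to 19.1 kcal/mol. On the height of that climb, the blind forecast of 19.0 kcal/mol for the barrier in electronic energy above the separated molecules at ωB97M-V/def2-TZVP//B3LYP-D3(BJ)/def2-SVP in the gas phase was 0.1 kcal/mol too low, which counts as a hit. The product side shows a -48.2 kcal/mol reaction energy in electronic energy between the separate, relaxed molecules of the two sides at ωB97M-V/def2-TZVP//B3LYP-D3(BJ)/def2-SVP in the gas phase. The blind forecast of -36.0 kcal/mol for the reaction energy in electronic energy between the separate, relaxed molecules of the two sides at ωB97M-V/def2-TZVP//B3LYP-D3(BJ)/def2-SVP in the gas phase was 12.2 kcal/mol too high.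

The same saddle point can be quoted in other kinds of energy. Zero-point energy is the vibrational energy that a molecule keeps even at absolute zero. With it included, the calculation has a barrier in electronic energy with zero-point energy above the separated molecules at ωB97M-V/def2-TZVP//B3LYP-D3(BJ)/def2-SVP in the gas phase that comes to 20.7 kcal/mol. The next kind is a barrier in enthalpy above the separated molecules at ωB97M-V/def2-TZVP//B3LYP-D3(BJ)/def2-SVP in the gas phase that comes to 20.0 kcal/mol. Then comes a barrier in free energy (harmonic, 1 atm) above the separated molecules at ωB97M-V/def2-TZVP//B3LYP-D3(BJ)/def2-SVP in the gas phase that comes to 34.1 kcal/mol. As for the size of that step, going from electronic energy to free energy (harmonic, 1 atm) at B3LYP-D3(BJ)/def2-SVP in the gas phase raises the barrier, counted from the separated molecules, by 15.0 kcal/mol. Treating the low modes differently leads to a barrier in free energy (low modes after Grimme, 1 atm) above the separated molecules at ωB97M-V/def2-TZVP//B3LYP-D3(BJ)/def2-SVP in the gas phase that comes to 34.8 kcal/mol. Changing the standard state as well leaves a barrier in free energy (low modes after Grimme, 1 M) above the separated molecules at ωB97M-V/def2-TZVP//B3LYP-D3(BJ)/def2-SVP in the gas phase that comes to 32.9 kcal/mol.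

Last, the method applied to fixed geometries: with the saddle point and the minima on both sides kept as optimised at B3LYP-D3(BJ)/def2-SVP, the barrier in electronic energy above the separated molecules in the gas phase comes to 12.1 kcal/mol at B3LYP-D3(BJ)/def2-SVP, 14.9 kcal/mol at M06-2X/6-31G(d), 18.4 kcal/mol at M06-2X/def2-TZVP and 19.1 kcal/mol at ωB97M-V/def2-TZVP. For one of these, set against B3LYP-D3(BJ)/def2-SVP, M06-2X/6-31G(d)//B3LYP-D3(BJ)/def2-SVP raises the barrier, counted from the separated molecules, by 2.8 kcal/mol, both in electronic energy in the gas phase. For the same functional with the other basis, set against B3LYP-D3(BJ)/def2-SVP, M06-2X/def2-TZVP//B3LYP-D3(BJ)/def2-SVP raises the barrier, counted from the separated molecules, by 6.3 kcal/mol, both in electronic energy in the gas phase.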